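The forecaster could see the two drawn structures, `[O:6]=[c:5]1[nH:4]cn[nH]1` and `O[c+]1[n-]cn[nH]1`, the list of bonds that change, and the kind of calculation that was asked for. It could see no energy, no distance and no bond order.

What do the drawings alone say? H4 sits on the ring nitrogen N4 in the reactant and on the exocyclic oxygen O6 in the product. N4-H4 breaks and O6-H4 forms. N4 and O6 are both bonded to C5, so the reacting atoms N4, C5, O6 and H4 close a ring of four atoms at the crossing point. The product is drawn with a positive formal charge on C5 and a negative one on N4. The whole step with its labels is `c1n[nH][c:5](=[O:6])[nH:4]1>>c1n[nH][c+:5]([OH:6])[n-:4]1`.

How high should the climb be? The forecaster reasoned that a hydrogen passing between two atoms held on the same carbon would have to go through a cramped four-membered arrangement. It thought that the lone pairs on nitrogen and oxygen could not both point well at the moving hydrogen, and that the bonds to it would be long and weak there. The forecaster judged that the rigid five-membered ring would give no relief. From that it expected a high barrier of the kind it associated with direct shifts from an amide form to an iminol form.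

Where along the way should the transition state lie? The forecaster assumed that the two tautomers would be close in energy. It therefore expected a saddle point near the midpoint, with the hydrogen roughly equidistant from nitrogen and oxygen. It guessed that the bond to nitrogen would be stretched somewhat beyond the bond to oxygen, since it thought of nitrogen as the larger atom.

What does the path look like in the calculation? According to it, the path runs in one stage, and along the path N4-H4 and O6-H4 change together. H4 starts from an N4-H4 distance of 1.01 Å at the reactant end of the path and ends at an O6-H4 distance of 0.97 Å at the product end of the path. The saddle point in between shows O6-H4 at 1.40 Å and N4-H4 at 1.32 Å at the transition state. The guess that the bond to nitrogen would be the longer one did not hold.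

How far have the two bonds to H4 changed there? A convention is needed for this: charges are IAO charges and bond orders are Wiberg bond orders in the IAO basis. The calculation gives an N4-H4 bond order of 0.48 at the transition state and an O6-H4 bond order of 0.34. In terms of progress, on average the two forming and breaking bonds stand at 44% of their change in bond order. The heavy-atom frame takes part as well, with an O6-C5 bond order of 1.33 and a C5-N4 bond order of 1.26.

What does the hydrogen carry while it crosses? The calculation assigns a charge of 0.29 e on H4 at the reactant end of the path. At the saddle point it finds a charge of 0.34 e on H4 at the transition state.

Now the energies, and their convention: the level is B3LYP-D3(BJ)/def2-SVP in the gas phase and the energies are given in electronic energy, unless something else is named; a barrier is counted from the minimum at the reactant end of the path. The calculation gives a barrier of 53.8 kcal/mol in electronic energy above the minimum at the reactant end of the path at B3LYP-D3(BJ)/def2-SVP in the gas phase. The two ends of the path are separated by a reaction energy of 10.2 kcal/mol in electronic energy between the minima at the two ends of the path at B3LYP-D3(BJ)/def2-SVP in the gas phase. At this level the tautomers lie further apart in energy than the forecaster assumed. Does the height depend on the functional chosen? For the same structure, on this one geometry the barrier in electronic energy above the minimum at the reactant end of the path in the gas phase comes to 53.1 kcal/mol at M06-2X/def2-TZVP, 52.7 kcal/mol at ωB97M-V/def2-TZVP and 53.8 kcal/mol at B3LYP-D3(BJ)/def2-SVP.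

That leaves the guesses, one at a time. On the height of the climb, the blind forecast of 40.0 kcal/mol for the barrier in electronic energy above the minimum at the reactant end of the path at B3LYP-D3(BJ)/def2-SVP in the gas phase came out 13.8 kcal/mol too low.

On the place of the saddle point along the path, the blind forecast that the transition state would be central holds: this is a central transition state.

On the bond that is being made, the blind forecast of 1.28 Å for O6-H4 at the transition state came out 0.12 Å too short, which counts as a hit.

On the bond that is being given up, the forecast of 1.32 Å for N4-H4 came out exactly right, which counts as a hit.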